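On seeing `[CH:5]#[N+:6][CH2-:2].N#C[C:1]1=[CH:7]C(=O)C=CC1=O>>N#C[C@@:1]12C(=O)C=CC(=O)[C@@H:7]1[CH2:2][N:6]=[CH:5]2`, the forecaster thought of an electron-rich ylide meeting one of the most electron-poor alkenes imaginable. As drawn, from left to right, this step is a 1,3-dipolar cycloaddition of a nitrile ylide to an alkene. Partner A is `[CH:5]#[N+:6][CH2-:2]`, which bears C2, C5 and N6, and partner B is `N#C[C:1]1=[CH:7]C(=O)C=CC1=O`, which bears C1 and C7.

Partner A is a short chain of three heavy atoms, with C5 at one end, N6 in the middle and the methylene carbon C2 at the other end. As drawn, N6 carries the positive charge and C2 the negative one. Partner B is a six-membered ring with two carbonyl groups. C1 carries the cyano group and C7 carries a hydrogen, and each of the two sits next to a carbonyl carbon. The drawing asks for two new bonds, C5-C1 and C2-C7, and C1-C7 drops to a single bond while C5-N6 drops from a triple to a double bond. The product has a new five-membered ring fused to the old six-membered ring.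

The forecaster reasoned that the filled orbital of partner A lay high. The orbital gap to partner B should be small, and the barrier above the separated molecules should be very low. The forecaster judged C2 to be the nucleophilic end of partner A, probably mistakenly, since in a nitrile ylide that end is usually the nitrile carbon, here C5. One would expect C7 to be the more electrophilic carbon of the alkene, with C7 beta to the cyano group and free of any substituent. The forecaster assumed that C5-C1 would be the harder bond to make, with C1 bearing the cyano group and C5, on the forecaster's view of partner A, the weaker end of the dipole. The forecaster expected C2-C7 to be clearly shorter than C5-C1 at the transition state. The forecaster reasoned that a small barrier and a strongly exothermic ring closure meant an early transition state. Both partners should then be only slightly distorted, with the forming bonds still long.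

Now the calculation takes over. For everything that comes, the level is ωB97M-V/def2-TZVP//B3LYP-D3(BJ)/def2-SVP in the gas phase, the energies are given in electronic energy and a barrier is counted from the separated molecules, unless something else is named. Start with the orbitals that the two molecules offer each other. Partner A brings the HOMO of partner A at -5.8 eV at B3LYP-D3(BJ)/def2-SVP, and partner B brings the LUMO of partner B at -4.4 eV at B3LYP-D3(BJ)/def2-SVP. Setting the two possible pairings side by side, the gap from the HOMO of partner A to the LUMO of partner B at B3LYP-D3(BJ)/def2-SVP, 1.4 eV, is smaller than the gap from the HOMO of partner B to the LUMO of partner A at B3LYP-D3(BJ)/def2-SVP, 7.7 eV.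

Then comes the height of the saddle point. The step out of the complex of the two partners comes with a barrier that comes to 1.9 kcal/mol in electronic energy above the complex of the two partners at ωB97M-V/def2-TZVP//B3LYP-D3(BJ)/def2-SVP in the gas phase. Set against the starting molecules, the calculation has a barrier that comes to -6.5 kcal/mol in electronic energy above the separated molecules at ωB97M-V/def2-TZVP//B3LYP-D3(BJ)/def2-SVP in the gas phase. The blind forecast of 4.0 kcal/mol for the barrier in electronic energy above the separated molecules at ωB97M-V/def2-TZVP//B3LYP-D3(BJ)/def2-SVP in the gas phase proved 10.5 kcal/mol too high. Counted from the separated molecules this barrier is negative: the two first bind to a complex 8.4 kcal/mol below them, and the saddle point still lies below where they started. Over the whole step, the calculation puts down a reaction energy that comes to -70.2 kcal/mol in electronic energy between the separate, relaxed molecules of the two sides at ωB97M-V/def2-TZVP//B3LYP-D3(BJ)/def2-SVP in the gas phase.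

Now the geometry of the saddle point, one forming bond at a time. At the carbon with the cyano group, the optimised structure has C5-C1 measuring 2.44 Å at the transition state. The forecast of 2.55 Å for C5-C1 proved 0.11 Å too long, which counts as a hit. At the methylene end, the same structure has C2-C7 measuring 2.44 Å. The forecast of 2.15 Å for C2-C7 proved 0.29 Å too short. For scale, the calculation has C5-C1 measuring 1.55 Å at the product end of the path and C2-C7 measuring 1.55 Å. The path runs in one stage.

A second measure of the saddle point comes from the electrons. The charges are IAO charges and the bond orders are of Wiberg's kind, in the IAO basis, at B3LYP-D3(BJ)/def2-SVP. Between the two molecules, partner A has given up 0.31 e of charge at the transition state, and partner B has taken up 0.31 e of charge at the transition state. The new links carry a bond order of 0.18 for C5-C1 at the transition state and a bond order of 0.24 for C2-C7. Inside the partners, the structure has a bond order of 1.49 for C1-C7 and a bond order of 1.44 for N6-C2. In terms of progress, C5-C1 stands at 16% of its change in bond order, and C2-C7 stands at 21% of its change in bond order. At the transition state, C2-C7 and C5-C1 are about equally far along. The two forming bonds have made 19% of their change in bond order on average at the transition state. The blind forecast that the transition state would be early holds: this is an early transition state.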